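Which bonds change in the step `c1ccc([N+:2](=[CH2:4])[CH-:9]/[CH:10]=[CH:1]\[CH3:7])cc1>>c1ccc([N:2]([CH3:4])/[CH:9]=[CH:10]\[CH:1]=[CH2:7])cc1`, and between which named atoms?

On the left, N2 carries a phenyl ring, the methylene carbon C4 and the carbon C9, which bears one hydrogen.

As drawn, from left to right, this step is a [1,6] shift of hydrogen from a methyl group, cis to the dipole on the far carbon of the vinyl group, to the methylene end of a vinyl azomethine ylide, giving an N-methyl-1-aminodiene.

The molecule on the left has no net charge: N2 bears a formal positive charge and a double bond to C4, and C9 bears a formal negative charge. C9 is joined to C10, and a double bond links C10 to C1, with C9 and C7 cis across it. C7 is the methyl carbon, and H7 is one of its three hydrogens.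

The molecule on the right carries no formal charges. Its N2 has three single bonds, to the phenyl ring, to C4 and to C9. C4 is a methyl carbon there, and C7 is a terminal methylene carbon with two hydrogens.

One bond is new, H7-C4, and one is gone, H7-C7: H7 passes from C7 to C4. N2-C4 drops to a single bond. C10-C9 rises to a double bond, with N2 and C1 cis across it. C1-C10 drops to a single bond, and C7-C1 rises to a double bond.

All energies are electronic energies in the gas phase; the geometries come from B3LYP-D3(BJ)/def2-SVP and stay the same at both levels; each reaction energy is taken between the reactant and the product, each at its lowest located minimum.

From M06-2X/def2-TZVP to ωB97M-V/def2-TZVP this step's reaction energy goes from -28.1 kcal/mol to -29.1 kcal/mol: a shift of -1.0 kcal/mol.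

In this class, with 127 steps counted, the median shift is -1.7 kcal/mol, with eight of ten between -2.6 kcal/mol and -1.0 kcal/mol; among those counted, this step lies at the upper end of that span.

Given a further step of the class, take 1.7 kcal/mol off the value at M06-2X/def2-TZVP, and the result estimates that step's reaction energy at ωB97M-V/def2-TZVP; 0.9 kcal/mol is the margin, that span's farthest reach from its median; the margin tells how well the one level can stand in for the other in this class, not how accurate either is; the margin, 0.9 kcal/mol, is more than half of the median's 1.7 kcal/mol: the rule tells which way the reaction energy shifts rather than by how much.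

Worked on this step, -28.1 kcal/mol less 1.7 kcal/mol makes -29.8 kcal/mol, against -29.1 kcal/mol at ωB97M-V/def2-TZVP; the two values lie 0.7 kcal/mol apart, inside the margin; taken over unchanged, the value at M06-2X/def2-TZVP would lie 1.0 kcal/mol from the one at ωB97M-V/def2-TZVP.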